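Which bonds have to be made and broken in `N[C:6](O)=[O:5].C#[C:4][C:8](=O)O>>C#[C:4][C:6](N)(O)[O:5][C:8](=O)O`?

The steps of one class all share one pattern of changing bonds between the same elements; in this step a carbon-carbon bond forms, a carbon-oxygen bond forms, a carbon-carbon bond breaks and a carbon-oxygen double bond becomes a single bond; the members are steps that start from two molecules, taken from a public data set and computed anew. For the class it counts which bonds change and which of them share an atom, nothing else in the molecules; no member has more than 10 non-hydrogen atoms.

Take the two molecules one at a time. One is carbamic acid: C6 carries an amino group and a hydroxyl group, and O5 is its carbonyl oxygen, double-bonded to C6. The other is propiolic acid: C4 is the inner carbon of a terminal alkyne, bonded to the carboxyl carbon C8, and C8 carries a carbonyl oxygen and a hydroxyl group. Which atoms do you have to watch? Four of them: C4, C6, O5 and C8. Start with the bond between the two carbons of the acid: C8-C4 breaks. Now look across to the other molecule. C6-C4 forms, a new carbon-carbon bond. O5-C8 forms, a new carbon-oxygen bond. C6-O5 drops to a single bond. What shape do the reacting atoms take at the saddle point? C4, C6, O5 and C8 form a ring of four atoms there. And what is new in the product? C6 now bears the alkyne through C4, along with its amino group, its hydroxyl group and O5, and O5 is the bridge from C6 to C8.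

The two barriers are taken from the separated molecules; one level serves throughout, B3LYP-D3(BJ)/def2-SVP, for geometries and harmonic frequencies too; free energies are for ideal gases at 1 atm each, 298.15 K; in this class two molecules meet at the saddle point. A Gibbs free energy of activation adds to the electronic barrier the changes in zero-point energy, thermal enthalpy and, times minus the temperature, entropy. This step's barrier goes from 68.0 kcal/mol in electronic energy to 80.6 kcal/mol in free energy: by +12.6 kcal/mol. Two molecules become one unit at the saddle point, so free motion turns into vibration: the entropy term alone comes to +13.1 kcal/mol. Among 72 steps of this class the correction runs from +11.1 kcal/mol to +15.2 kcal/mol in four cases of five, with +13.2 kcal/mol as its median; the step told here lies inside that range. With 13.2 kcal/mol added, the electronic barrier met the barrier in free energy within 2.1 kcal/mol in at least four of five counted steps; the same serves for a further step of the class. This step's own sum, 81.2 kcal/mol, misses the computed 80.6 kcal/mol by 0.6 kcal/mol: inside the margin.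

How often such an estimate holds was counted on some computed cases of the class; for further cases it may hold less often.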